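Student: How high is the barrier when the formyl group in `[CH2:6]=[C:1]([CH:7]=O)/[C:3](O)=[CH:4]\N` moves over to give `C=C=C(O)[C@@H](N)C=O`, and what does the transition state look like?

Tutor: Let me begin with a forecaster who had only the drawn structures to go on. The forecaster pictured a shift of the formyl group across one carbon. It reasoned that C1 and C4 are both bonded to C3, so the migrating carbon would need only a short slide from one neighbour to the other. The forecaster mistakenly thought the amino and hydroxyl groups would push electron density toward C1 (in the reactant the amino group donates to C3 and C6, and the hydroxyl group to C4), and it thought the carbonyl oxygen on C7 would help to spread charge during the move. The forecaster argued that these features should ease the shift. Against that, the forecaster judged that a migration of a carbon group in a single step should be demanding in itself, and that trading a conjugated framework for an allene should cost energy. Weighing the two sides, it expected an energy-consuming step with a barrier set by that balance. For the geometry, the forecaster pictured a bridged arrangement in which C7 would be almost equally distant from C1 and C4. It expected both partial bonds to be stretched, with the breaking bond the shorter of the two, since it thought the product would be the less stable side and bond formation to C4 should lag; that reasoning is mistaken, as by Hammond's postulate a less stable product favours a later transition state, with bond formation further along. The forecaster concluded that the transition state would be central.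

Now read the labelled reaction for yourself: `N/[CH:4]=[C:3](/O)[C:1]([CH:7]=O)=[CH2:6]>>N[C@@H:4]([CH:7]=O)[C:3](O)=[C:1]=[CH2:6]`. The formyl carbon is C7. C1-C7 breaks, and C7-C4 forms. C4 carries the amino group on both sides of the arrow and ends with four single bonds. C3-C1 rises to a double bond, C3-C4 drops to a single bond, and C1 then stands in the middle of the allene, between C3 and C6. At the saddle point four of the five labelled atoms form a ring, namely C1, C3, C4 and C7, while C6 stays outside it.

Start with the geometry. On the way in, the optimised reactant shows a C1-C7 distance of 1.48 Å at the reactant end of the path. At the saddle point the departing bond is stretched to a C1-C7 distance of 1.88 Å at the transition state. On that length: the forecast of 2.05 Å for C1-C7 was 0.17 Å too long. The new bond ends up with a C7-C4 distance of 1.54 Å at the product end of the path. The structure at the top of the path has a C7-C4 distance of 1.85 Å at the transition state. The forecast of 2.15 Å for C7-C4 was 0.30 Å too long.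

Next comes the question of how far the bonding has changed there. A word on definitions: the bond orders are of Wiberg's kind, in the IAO basis and the charges are IAO charges. The analysis assigns a bond order of 0.56 for C7-C4 at the transition state and a bond order of 0.53 for C1-C7. Around them, the carbon chain shows a bond order of 1.22 for C3-C1, a bond order of 1.14 for C3-C4 and a bond order of 1.94 for C1-C6. Expressed as progress, C7-C4 has covered 59% of the way to its product bond order, and C1-C7 has covered 51% of the way to its product bond order. On this measure, the forecaster's guess that bond formation to C4 would lag did not hold. Averaged, the two forming and breaking bonds have made 55% of their change in bond order on average, and the same analysis yields a synchronicity of 0.93 at the transition state. As for the place of the saddle point on the path, the blind forecast that the transition state would be central holds: this is a central transition state.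

The charges can be read in pairs. C7 carries 0.26 e on C7 at the reactant end of the path and 0.20 e on C7 at the transition state. For C1 the pair is -0.07 e on C1 at the reactant end of the path and -0.14 e on C1 at the transition state. C4 has -0.03 e on C4 at the reactant end of the path and -0.08 e on C4 at the transition state.

Finally the energies, which is what you asked about. The convention is this: what follows is electronic energy at B3LYP-D3(BJ)/def2-SVP in the gas phase wherever nothing else is named, with each barrier counted from the minimum at the reactant end of the path. Between reactant and allene the calculation finds a 25.2 kcal/mol reaction energy in electronic energy between the minima at the two ends of the path at B3LYP-D3(BJ)/def2-SVP in the gas phase. The climb to the saddle point comes out as a barrier of 71.3 kcal/mol in electronic energy above the minimum at the reactant end of the path at B3LYP-D3(BJ)/def2-SVP in the gas phase. Set against that value, the blind forecast of 38.0 kcal/mol for the barrier in electronic energy above the minimum at the reactant end of the path at B3LYP-D3(BJ)/def2-SVP in the gas phase was 33.3 kcal/mol too low.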